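A: How far does the barrier of this step depend on the level of theory?

B: Start with what sits on the reacting atoms in `O=c1o[cH:4][cH:9][cH:6][cH:7]1.COC(=O)[C:2](OC(C)=O)=[CH2:3]>>COC(=O)[C@@:2]1(OC(C)=O)[C@@H:4]2OC(=O)[C@@H:7]([CH:6]=[CH:9]2)[CH2:3]1`. C2 carries two groups, an acetoxy group and a methyl ester, and its partner in the double bond, C3, is a methylene end. In the ring, C4 stands next to the ring oxygen, and C7 stands next to the ring carbonyl carbon.

The step drawn here, read from left to right, is a Diels-Alder reaction of a 2-pyrone with an alkene.

Two bonds form, C7-C3 and C4-C2. C3-C2, C4-C9 and C6-C7 drop to single bonds, and C6-C9 rises to a double bond. The ring oxygen and the ring carbonyl stay, and in the product they bridge C4 and C7.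

The saddle point and the minima on both sides were optimised at B3LYP-D3(BJ)/def2-SVP, and every other level here is a single point on those geometries. The transition state is s-cis: the non-reacting carbonyl group on C2 has its oxygen on the same side of its bond to C2 as the double bond C3-C2. So your question divides into three. How high is the barrier at the level of the geometry? What does each single point give? How far does each one stand from the geometry's own level?

The level is B3LYP-D3(BJ)/def2-SVP in the gas phase and the energies are given in electronic energy, unless something else is named; a barrier is counted from the separated molecules. On those terms, the calculation gives a barrier in electronic energy above the separated molecules at B3LYP-D3(BJ)/def2-SVP in the gas phase that comes to 13.7 kcal/mol.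

Now the single points, one level after another. The opening entry is a barrier in electronic energy above the separated molecules at M06-2X/6-31G(d)//B3LYP-D3(BJ)/def2-SVP in the gas phase that comes to 14.6 kcal/mol. With the basis set exchanged, the entry is a barrier in electronic energy above the separated molecules at M06-2X/def2-TZVP//B3LYP-D3(BJ)/def2-SVP in the gas phase that comes to 18.4 kcal/mol. Next comes a barrier in electronic energy above the separated molecules at PBE0-D3(BJ)/def2-TZVP//B3LYP-D3(BJ)/def2-SVP in the gas phase that comes to 14.3 kcal/mol. The series closes with a barrier in electronic energy above the separated molecules at ωB97X-D/def2-TZVP//B3LYP-D3(BJ)/def2-SVP in the gas phase that comes to 21.2 kcal/mol.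

What about the energy between the two sides of the step? The geometry's own level yields a -26.5 kcal/mol reaction energy in electronic energy between the separate, relaxed molecules of the two sides at B3LYP-D3(BJ)/def2-SVP in the gas phase. The single points, in the same sequence, begin with a -33.7 kcal/mol reaction energy in electronic energy between the separate, relaxed molecules of the two sides at M06-2X/6-31G(d)//B3LYP-D3(BJ)/def2-SVP in the gas phase. Then stands a -27.0 kcal/mol reaction energy in electronic energy between the separate, relaxed molecules of the two sides at M06-2X/def2-TZVP//B3LYP-D3(BJ)/def2-SVP in the gas phase. The next entry is a -30.1 kcal/mol reaction energy in electronic energy between the separate, relaxed molecules of the two sides at PBE0-D3(BJ)/def2-TZVP//B3LYP-D3(BJ)/def2-SVP in the gas phase. The last one is a -26.6 kcal/mol reaction energy in electronic energy between the separate, relaxed molecules of the two sides at ωB97X-D/def2-TZVP//B3LYP-D3(BJ)/def2-SVP in the gas phase.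

That leaves the third question, taken against the barrier at the geometry's own level and in the same sequence of levels. Going from B3LYP-D3(BJ)/def2-SVP to M06-2X/6-31G(d)//B3LYP-D3(BJ)/def2-SVP, in electronic energy in the gas phase, moves the barrier, counted from the separated molecules, by 0.9 kcal/mol, which counts as about the same. For the next level, going from B3LYP-D3(BJ)/def2-SVP to M06-2X/def2-TZVP//B3LYP-D3(BJ)/def2-SVP, in electronic energy in the gas phase, raises the barrier, counted from the separated molecules, by 4.8 kcal/mol. Then, going from B3LYP-D3(BJ)/def2-SVP to PBE0-D3(BJ)/def2-TZVP//B3LYP-D3(BJ)/def2-SVP, in electronic energy in the gas phase, moves the barrier, counted from the separated molecules, by 0.7 kcal/mol, which counts as about the same. Finally, going from B3LYP-D3(BJ)/def2-SVP to ωB97X-D/def2-TZVP//B3LYP-D3(BJ)/def2-SVP, in electronic energy in the gas phase, raises the barrier, counted from the separated molecules, by 7.6 kcal/mol.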